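Start with the groups on and next to the reacting atoms: in `C/N=[C:9](/C)[CH2:6][CH:1]1C[O:4]1>>C/N=[C:9](/C)[O:4]C[CH:1]=[CH2:6]`, C9 bears a methyl group and a double bond to a nitrogen that carries a methyl group of its own. The steps of one class all share one pattern of changing bonds between the same elements; in this step a carbon-oxygen bond forms, a carbon-carbon bond breaks, a carbon-oxygen bond breaks and a carbon-carbon single bond becomes a double bond; the members are steps that start from one molecule, taken from two public data sets and computed anew. The class takes in which changing bonds share an atom and leaves out all else in a structure; in size the members go up to 10 non-hydrogen atoms.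

What is the reactant, then? It is an imine whose carbon C9 is joined through the methylene carbon C6 to an epoxide. The epoxide is a three-membered ring of C1, O4 and a second methylene carbon, and C1 bears one hydrogen and C6. Look at C6 as well: it bears two hydrogens and links C9 to C1. Which bonds change? You can read four off the labels. C6-C9 breaks, and that parts C9 from its methylene neighbour. C1-O4 breaks, and the epoxide ring opens. C9-O4 forms, and C1-C6 rises to a double bond. What do the reacting atoms make at the saddle point? There they form a ring of four atoms. And what is new in the product? It is an allyl imidate: C9 now bears O4 where it bore C6, and C6 is a methylene end, doubly bonded to C1.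

Gas phase, electronic energies, barriers from the minimum at the reactant end of the path; the geometries come from B3LYP-D3(BJ)/def2-SVP. The barrier of this step: 60.6 kcal/mol at B3LYP-D3(BJ)/def2-SVP; 67.6 kcal/mol at ωB97M-V/def2-TZVP; the move, +7.0 kcal/mol. The 343 steps of its class computed alike show +3.6 kcal/mol in the median for that change, eight of ten between +0.9 kcal/mol and +6.6 kcal/mol: this step lies over the upper end of that span. For a next step of this class computed alike, add the class's median to its barrier at B3LYP-D3(BJ)/def2-SVP and allow 3.0 kcal/mol either way for the barrier at ωB97M-V/def2-TZVP: eight of ten or more of the counted steps lay inside. Left as it stands, this step's 60.6 kcal/mol at B3LYP-D3(BJ)/def2-SVP lies 7.0 kcal/mol from its barrier at ωB97M-V/def2-TZVP; adding the median gives 64.2 kcal/mol and leaves 3.4 kcal/mol: outside the allowance. This step belongs to the 343 steps counted.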